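`Brc1ccc(/[CH:2]=[CH:4]/[CH2:5][B:3]2OCCO2)cc1`

The question is how high the barrier of this step is, and how that number moves with the kind of energy and the level of theory. Boron in this molecule sits in a five-membered ring with two oxygen atoms. In the reactant, B3 stands on the methylene carbon C5, C5 is joined to C4, and C4 is double-bonded to C2, which bears a para-bromophenyl group and a hydrogen. The reaction as drawn is `Brc1ccc(/[CH:2]=[CH:4]/[CH2:5][B:3]2OCCO2)cc1>>Brc1ccc([C@H:2]([CH:4]=[CH2:5])[B:3]2OCCO2)cc1`. In the product, B3 stands on C2, next to the aryl ring, and C4 and C5 form a terminal vinyl group. So the B3-C2 bond forms and the B3-C5 bond breaks, while C5-C4 rises to a double bond and C4-C2 drops to a single bond. As drawn, from left to right, this step is a 1,3-borotropic shift of an allylboron compound.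

The forecaster reasoned that the barrier would hinge mainly on the empty orbital on boron. The forecaster argued that the two ring oxygen atoms would donate into that orbital and make boron less electrophilic. That should weaken the bridging of C2 and C5 by boron and push the barrier up. The aryl group on C2 should help slightly, and the forecaster judged the bromine too remote to matter. For the reaction energy, the forecaster reasoned that the alkene would lose its conjugation with the ring and move from an internal to a terminal position. Both changes should cost energy. Boron on a benzylic secondary carbon should recover only part of that cost, so the step should end mildly uphill.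

What follows is electronic energy at ωB97M-V/def2-TZVP on geometries from B3LYP-D3(BJ)/def2-SVP in the gas phase wherever nothing else is named, with each barrier counted from the reactant at its lowest located minimum. The calculation finds a 40.5 kcal/mol barrier in electronic energy above the reactant at its lowest located minimum at ωB97M-V/def2-TZVP//B3LYP-D3(BJ)/def2-SVP in the gas phase. The blind forecast of 31.0 kcal/mol for the barrier in electronic energy above the reactant at its lowest located minimum at ωB97M-V/def2-TZVP//B3LYP-D3(BJ)/def2-SVP in the gas phase lies 9.5 kcal/mol under the calculated value.

The kind of energy comes first. Zero-point energy is the vibrational energy that a molecule keeps even in its lowest vibrational state. That term leaves a 39.5 kcal/mol barrier in electronic energy with zero-point energy above the reactant at its lowest located minimum at ωB97M-V/def2-TZVP//B3LYP-D3(BJ)/def2-SVP in the gas phase. Enthalpy gives a 38.8 kcal/mol barrier in enthalpy above the reactant at its lowest located minimum at ωB97M-V/def2-TZVP//B3LYP-D3(BJ)/def2-SVP in the gas phase. Free energy comes next, with a 42.6 kcal/mol barrier in free energy (harmonic, 1 atm) above the reactant at its lowest located minimum at ωB97M-V/def2-TZVP//B3LYP-D3(BJ)/def2-SVP in the gas phase. A change of standard state gives a 42.6 kcal/mol barrier in free energy (harmonic, 1 M) above the reactant at its lowest located minimum at ωB97M-V/def2-TZVP//B3LYP-D3(BJ)/def2-SVP in the gas phase. The treatment of low modes then gives a 41.0 kcal/mol barrier in free energy (low modes after Grimme, 1 atm) above the reactant at its lowest located minimum at ωB97M-V/def2-TZVP//B3LYP-D3(BJ)/def2-SVP in the gas phase, and its counterpart at the other standard state is a 41.0 kcal/mol barrier in free energy (low modes after Grimme, 1 M) above the reactant at its lowest located minimum at ωB97M-V/def2-TZVP//B3LYP-D3(BJ)/def2-SVP in the gas phase.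

The level of theory is the next thing to vary. With the saddle point and the minima on both sides kept as optimised at B3LYP-D3(BJ)/def2-SVP, the barrier in electronic energy above the reactant at its lowest located minimum in the gas phase comes to 42.0 kcal/mol at B3LYP-D3(BJ)/def2-SVP, 43.0 kcal/mol at B3LYP-D3(BJ)/6-31G(d), 44.3 kcal/mol at B3LYP-D3(BJ)/def2-TZVP, 38.1 kcal/mol at M06-2X/6-31G(d) and 40.5 kcal/mol at ωB97M-V/def2-TZVP. Two of these levels can now be set against the level of the geometries. For one, set against B3LYP-D3(BJ)/def2-SVP, B3LYP-D3(BJ)/def2-TZVP//B3LYP-D3(BJ)/def2-SVP raises the barrier, counted from the reactant at its lowest located minimum, by 2.3 kcal/mol, both in electronic energy in the gas phase. For the other, set against B3LYP-D3(BJ)/def2-SVP, M06-2X/6-31G(d)//B3LYP-D3(BJ)/def2-SVP lowers the barrier, counted from the reactant at its lowest located minimum, by 3.9 kcal/mol, both in electronic energy in the gas phase.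

That leaves where the step leads. The step has a reaction energy in electronic energy between the minima at the two ends of the path at B3LYP-D3(BJ)/def2-SVP in the gas phase that comes to 6.1 kcal/mol. It also has a reaction energy in electronic energy between the minima at the two ends of the path at ωB97M-V/def2-TZVP//B3LYP-D3(BJ)/def2-SVP in the gas phase that comes to 4.3 kcal/mol. The two sides show a reaction energy in electronic energy between the separate, relaxed molecules of the two sides at ωB97M-V/def2-TZVP//B3LYP-D3(BJ)/def2-SVP in the gas phase that comes to 4.5 kcal/mol. The blind forecast of 3.0 kcal/mol for the reaction energy in electronic energy between the separate, relaxed molecules of the two sides at ωB97M-V/def2-TZVP//B3LYP-D3(BJ)/def2-SVP in the gas phase lies 1.5 kcal/mol under the calculated value and counts as a hit.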